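`CC(C)O[C:6]1=[CH:5][C@@:8](C)([C:3](C)=O)[CH:2]=[CH:7]1`

An acetyl group and a methyl group share ring carbon C8, which has C5 and C2 as its ring neighbours, and an isopropoxy group sits on C6, whose ring neighbours are C5 and C7, in the reaction as drawn: `CC(C)O[C:6]1=[CH:5][C@@:8](C)([C:3](C)=O)[CH:2]=[CH:7]1>>CC(C)O[C:6]1=[CH:7][CH:2]=[C:8](C)[C@@H:5]1[C:3](C)=O`. As drawn, from left to right, this step is a [1,5]-sigmatropic shift of an acyl group around a cyclopentadiene ring.

What is the reactant? It is a cyclopentadiene with five ring carbons, in the order C6, C5, C8, C2, C7. C8 is its one saturated ring carbon and bears no hydrogen: its four bonds go to C5, C2, the methyl carbon and C3, the carbonyl carbon of the acetyl group. The two ring double bonds are C5-C6 and C7-C2, linked by the single bond C6-C7. C5, C2 and C7 each bear one hydrogen, and C6 bears the oxygen of the isopropoxy group. C8 is the stereocentre drawn on this side.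

Which bonds change? One bond forms, one breaks, and four change order as drawn. C3-C8 breaks and C3-C5 forms: the acetyl group leaves C8 for the neighbouring ring carbon C5. C5-C6 drops to a single bond, and C7-C2 drops to a single bond. C6-C7 rises to a double bond, and C8-C2 rises to a double bond.

What is new in the product? `C[C:3](=O)[C@H:5]1[C:8](C)=[CH:2][CH:7]=[C:6]1OC(C)C` is again a cyclopentadiene. Its saturated ring carbon is now C5, a stereocentre bearing the acetyl group and one hydrogen, and C8 is a doubly bonded ring carbon that bears the methyl group.

The geometries come from B3LYP-D3(BJ)/def2-SVP; the barriers, electronic energies in the gas phase, count from the reactant at its lowest located minimum. The barrier of this step: 27.5 kcal/mol at B3LYP-D3(BJ)/def2-SVP; 31.6 kcal/mol at ωB97M-V/def2-TZVP; the move, +4.1 kcal/mol. Eight of ten of the 136 steps of its class computed alike show a move between 0.0 kcal/mol and +3.3 kcal/mol, with a median of +2.2 kcal/mol: this step lies over the upper end of that span. Add the class's median to a barrier at B3LYP-D3(BJ)/def2-SVP: in eight of ten or more of these steps the sum lay within 2.2 kcal/mol of the barrier at ωB97M-V/def2-TZVP; on a next step of the class allow for as much. For this step too the sum came within the allowance: 29.7 kcal/mol, 1.9 kcal/mol from its barrier at ωB97M-V/def2-TZVP; the allowance is the longer of the span's two sides, so a step beyond the span's nearer end can still lie within the allowance; taken as it is, the barrier at B3LYP-D3(BJ)/def2-SVP misses that at ωB97M-V/def2-TZVP by 4.1 kcal/mol; this step is one of the 136 steps counted.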